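The forecaster thought first of a hydrogen sliding along one edge of a ring. The starting material is `c1cn[cH:7][n:8]c1`, a six-membered ring with two nitrogen atoms, and C7 is the carbon that sits between them. C7 carries H7, and N8 is one of its two nitrogen neighbours. In the product, `[C-:7]1=[N+]=CC=C[NH:8]1`, the former H7 stands on N8, and C7 is drawn with a formal negative charge next to a formally positive nitrogen. Written with its labels the step is `c1cn[cH:7][n:8]c1>>C1=C[NH:8][C-:7]=[N+]=C1`. C7-H7 breaks and N8-H7 forms, and no other bond is made or lost. C7, H7 and N8 make up a ring of three atoms at the transition state.

From these drawings the forecaster reasoned toward a costly step. It reasoned that the moving hydrogen would have to hold on to two atoms that are themselves directly bonded, so that both partial bonds should be bent and should overlap poorly. The forecaster expected the ring to give up its special stability on the way to the product. It thought that the two nitrogen atoms beside C7 would help by spreading out the lone pair that develops on that carbon (a mistaken picture, since that pair lies in the ring plane and the nitrogens stabilise it mainly by induction), but that this help should leave the barrier high all the same. The forecaster expected the product to lie above the starting material and the barrier to lie above the product again. On that reasoning it concluded that the transition state would look like the product and so would come late. For the geometry it pictured the bond from carbon to hydrogen as clearly stretched, and it guessed that the bond from nitrogen to hydrogen would already be rather short.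

Now to what the calculation gives, beginning with the geometry. The calculation starts from C7-H7 at 1.10 Å at the reactant end of the path and finishes with N8-H7 at 1.02 Å at the product end of the path. At the saddle point it finds 1.20 Å for N8-H7 and 1.38 Å for C7-H7 at the transition state. The motion across the top is that of the hydrogen, with a single imaginary frequency of 1956i cm-1, and N8-H7 makes up 52% of the stretching of the two forming and breaking bonds in the imaginary mode. According to the calculation, the path has a single stage.

How much of each bond is there at the top? A word on the measures: bond orders are Wiberg bond orders in the IAO basis and charges are IAO charges, at B3LYP-D3(BJ)/def2-SVP. The calculation gives a bond order of 0.46 for N8-H7 at the transition state and a bond order of 0.40 for C7-H7. Expressed as progress, N8-H7 has covered 51% of the way to its product bond order, and C7-H7 has covered 57% of the way to its product bond order. For the pair, on average the two forming and breaking bonds stand at 54% of their change in bond order, and the calculation also gives a synchronicity of 0.94 at the transition state.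

The charges tell where the electrons sit while the hydrogen crosses. For the migrating atom the calculation gives a charge of 0.15 e on H7 at the reactant end of the path and a charge of 0.33 e on H7 at the transition state. For the carbon it gives a charge of 0.12 e on C7 at the reactant end of the path and a charge of -0.10 e on C7 at the transition state. For the nitrogen it gives a charge of -0.29 e on N8 at the reactant end of the path and a charge of -0.29 e on N8 at the transition state.

Then the energies, with their convention stated once: barriers are counted from the minimum at the reactant end of the path; unless something else is named they are given in electronic energy, in the gas phase, at ωB97M-V/def2-TZVP//B3LYP-D3(BJ)/def2-SVP. The calculation gives a barrier of 92.2 kcal/mol in electronic energy above the minimum at the reactant end of the path at ωB97M-V/def2-TZVP//B3LYP-D3(BJ)/def2-SVP in the gas phase. How much does the choice of method matter? According to the calculation, on this one geometry the barrier in electronic energy above the minimum at the reactant end of the path in the gas phase comes to 92.2 kcal/mol at B3LYP-D3(BJ)/def2-SVP, 92.6 kcal/mol at M06-2X/def2-TZVP and 92.2 kcal/mol at ωB97M-V/def2-TZVP. For the whole step from starting material to product the calculation gives a reaction energy of 49.0 kcal/mol in electronic energy between the minima at the two ends of the path at ωB97M-V/def2-TZVP//B3LYP-D3(BJ)/def2-SVP in the gas phase.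

That leaves the four guesses, taken one at a time. On the bond that forms, the blind forecast of 1.28 Å for N8-H7 at the transition state came out 0.08 Å too long, which counts as a hit. On the bond that breaks, the forecast of 1.36 Å for C7-H7 came out 0.02 Å too short, which counts as a hit. On where the saddle point sits along the path, the blind forecast that the transition state would be late does not hold: the saddle point is central. On the height of the climb, the blind forecast of 66.0 kcal/mol for the barrier in electronic energy above the minimum at the reactant end of the path at ωB97M-V/def2-TZVP//B3LYP-D3(BJ)/def2-SVP in the gas phase came out 26.2 kcal/mol too low.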